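`C[C:5]#[N+:7][CH2-:8].COc1ccccc1[C:6]#[C:3]C>>COc1ccccc1[C:6]1=[C:3](C)[C:5](C)=[N:7][CH2:8]1`

`[CH:5]#[N+:7][CH2-:8].COc1ccccc1[C:6]#[C:3]C>>COc1ccccc1[C:6]1=[C:3](C)[CH:5]=[N:7][CH2:8]1`

Read from left to right, both reactions drawn here are of one class: each is a 1,3-dipolar cycloaddition of a nitrile ylide to an alkyne.

One thing separates the two drawings: the methyl member carries a methyl group on C5, and the hydrogen member carries a hydrogen atom there. Everything else in the drawings is the same. Each nitrile ylide is a chain of three atoms, C5, N7 and C8: C5 is triple-bonded to a positively charged N7, and N7 is singly bonded to C8, a methylene end with the negative charge. Both reactions use one alkyne, with its triple bond between C3 and C6. C3 bears a methyl group of its own, and C6 bears a phenyl ring with a methoxy group ortho to the alkyne.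

In the methyl member and the hydrogen member alike, two new bonds form: C5-C3 and C8-C6. No bond breaks outright in the drawing. C3-C6 goes from a triple bond to a double bond, and the carbon-nitrogen triple bond of the ylide ends as a double bond. The changed group sits directly on a reacting atom: C5 is one end of the ylide and gains the bond to C3. Each product is a neutral ring of five atoms, C3, C5, N7, C8 and C6, with a carbon-carbon double bond between C3 and C6, a carbon-nitrogen double bond between C5 and N7, and C8 as a ring methylene. The methoxyphenyl ring stays on C6.

The level and the medium stay the same throughout: B3LYP-D3(BJ)/def2-SVP, in the gas phase; for either member a barrier is the height above the separated molecules; one set of geometries, from B3LYP-D3(BJ)/def2-SVP, serves both kinds of energy, and the harmonic frequencies come from there too; two barriers that lie 1.0 kcal/mol or less apart count as too close to call; a free energy here means 298.15 K and an ideal gas at 1 atm for every molecule; the free energy, unlike the electronic energy, counts that two separate molecules give up free motion to reach one saddle point.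

The methyl member comes to a barrier of 6.2 kcal/mol in electronic energy, the hydrogen member to one of 7.4 kcal/mol; the gap is 1.2 kcal/mol, and the lower barrier is the methyl member's.

In free energy, the methyl member has a barrier of 19.7 kcal/mol and the hydrogen member one of 20.9 kcal/mol, a gap of 1.2 kcal/mol with the methyl member as the lower.

The methyl member's barrier moves by +13.5 kcal/mol from electronic energy to free energy, the hydrogen member's by +13.5 kcal/mol; the gap, the hydrogen member's barrier less the methyl member's, stays at +1.2 kcal/mol: unchanged to the tenth.

Over 164 counted pairs, made of 191 reactions of this class, 12.4 kcal/mol is the median size of a barrier's move and 0.5 kcal/mol that of a gap's; eight of ten gaps move by 1.1 kcal/mol or less; of the 113 pairs whose gap is called in electronic energy, the order in free energy is the same in 100, the reverse in 1 and too close to call in 12; this pair is among those counted.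

Turning to a further pair of the class, the gap in free energy is estimated as the gap in electronic energy, plus or minus 1.1 kcal/mol in eight cases of ten; the barriers themselves move at least twice as far: 12.4 kcal/mol in the median against 0.5 kcal/mol; the 1.1 kcal/mol comes from the spread of the gaps' moves and says nothing of the error of the harmonic treatment.

Here the gap moves by 0.0 kcal/mol, which is within the allowance of 1.1 kcal/mol; and the order stands: the lower barrier is the methyl member's in electronic energy and in free energy.

How often such an estimate holds was counted on some computed cases of the class; for further cases it may hold less often.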